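On seeing the two structures, the forecaster thought of a four-centre exchange in which three bonds would have to be partly made or unmade at once. The drawn structures set the task. In the reaction `N=[C:4](N)[NH2:5].C/[CH:6]=[CH:2]\O>>[H]/N=[C:4](/N)[CH:6](C)[CH:2](O)[NH2:5]`, partner A is `N=[C:4](N)[NH2:5]`, which bears C4 and N5, and partner B is `C/[CH:6]=[CH:2]\O`, which bears C2 and C6. The bond C6-C4 forms, the bond C2-N5 forms, and the bond C4-N5 breaks, so the amino nitrogen moves from one carbon to another while the two partners are joined through carbon. The double bond C2-C6 drops to a single bond. The product `[H]/N=[C:4](/N)[CH:6](C)[CH:2]([NH2:5])O` carries the hydroxyl group and the migrated amino group on the same carbon, C2, and the methyl group on the neighbouring C6.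

The forecaster reasoned that such an exchange should be costly, since all the changing bonds would have to be partly rearranged within one small ring. It reasoned further that the central carbon of the nitrogen-rich partner would be stabilised by its three nitrogens and would have no appetite for a new carbon neighbour. The forecaster thought that the oxygen of the other partner would polarise the double bond and that this push should help C2 to receive the migrating nitrogen. The forecaster concluded that this polar help would be limited and that the barrier should be high. For the geometry, the forecaster pictured the migrating nitrogen roughly midway between its old and its new carbon. It expected the old bond to be stretched substantially and the new bond to be still long. The forecaster judged that the transition state should be central, reasoning that an energy-releasing conversion would here pass through a geometrically balanced ring.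

The optimised saddle point is a ring of four reacting atoms, C4, N5, C2 and C6, and it has a single imaginary frequency of 500i cm-1. In this ring the new carbon-carbon contact shows a C6-C4 distance of 1.75 Å at the transition state. The migrating nitrogen is found with a C2-N5 distance of 2.02 Å. On this new bond to nitrogen, the forecast of 2.05 Å for C2-N5 was 0.03 Å too long, which counts as a hit. The bond that the nitrogen is leaving starts with a C4-N5 distance of 1.42 Å at the reactant end of the path and reaches a C4-N5 distance of 1.54 Å at the transition state. The forecast of 1.95 Å for C4-N5 was 0.41 Å too long.

How far has each bond come in electronic terms? A convention is needed here: charges are IAO charges and bond orders are Wiberg bond orders in the IAO basis, at B3LYP-D3(BJ)/def2-SVP. By that count, C6-C4 has covered 68% of the way to its product bond order at the transition state, and C2-N5 has covered 38% of the way to its product bond order. For the bond to be given up, C4-N5 has covered 21% of the way to its product bond order. The computed sequence is that along the path C2-N5 lags behind C6-C4, and along the path C4-N5 lags behind C2-N5. Over the whole set, on average the three forming and breaking bonds stand at 42% of their change in bond order at the transition state. Regarding the place of the saddle point on the path, the blind forecast that the transition state would be central holds: this is a central transition state.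

What remains is the height of the climb. The energies need their own convention: unless something else is named, an energy here is an electronic energy at ωB97M-V/def2-TZVP on geometries from B3LYP-D3(BJ)/def2-SVP in the gas phase, and a barrier is counted from the complex of the two partners. A look at the two partners separately comes before the height itself. In the analysis of the saddle point, the 52.2 kcal/mol of electronic energy to distort partner A, the 21.6 kcal/mol of electronic energy to distort partner B and the electronic interaction energy of -16.2 kcal/mol between them add up to the barrier of 57.6 kcal/mol in electronic energy above the separated molecules at B3LYP-D3(BJ)/def2-SVP in the gas phase. Between the partners, the electronic distortion energy of partner A at B3LYP-D3(BJ)/def2-SVP in the gas phase, 52.2 kcal/mol, is larger than that of partner B, 21.6 kcal/mol. The step as a whole has a -11.0 kcal/mol reaction energy in electronic energy between the minima at the two ends of the path at ωB97M-V/def2-TZVP//B3LYP-D3(BJ)/def2-SVP in the gas phase. The calculation finds a 68.8 kcal/mol barrier in electronic energy above the complex of the two partners at ωB97M-V/def2-TZVP//B3LYP-D3(BJ)/def2-SVP in the gas phase. Against this value, the blind forecast of 45.0 kcal/mol for the barrier in electronic energy above the complex of the two partners at ωB97M-V/def2-TZVP//B3LYP-D3(BJ)/def2-SVP in the gas phase was 23.8 kcal/mol too low.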